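What barrier does each level of theory give for the step `N[O:2][C:7](N)=O.C[C:6](C)=[CH2:9]>>C[C:6](C)([O:2]N)[CH2:9][C:7](N)=O`, and what does going from one level to another do to that number?

The bonds to be made are C9-C7 and C6-O2; C7-O2 breaks, and C6-C9 drops to a single bond. In the first reactant, C7 carries a carbonyl oxygen and an amino group and is joined to O2, which carries the second amino group. In the alkene, C6 bears two methyl groups and C9 is the methylene end. In the product, C9 holds C7 and C6 holds O2, so the old C7-O2 link has been split across C6-C9. O2 keeps its amino group, and C7 keeps its carbonyl oxygen and its amino group. At the saddle point the reacting atoms C7, O2, C6 and C9 form a ring of four atoms.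

The saddle point and the minima on both sides were optimised at B3LYP-D3(BJ)/def2-SVP, and every other level is a single point on those geometries. Two questions are open. What does each other level do to the barrier? And how high is the barrier at each level?

Now the energies: what follows is electronic energy at B3LYP-D3(BJ)/def2-SVP in the gas phase wherever nothing else is named, with each barrier counted from the separated molecules. The first shift to ask about is that of the dispersion term. At B3LYP-D3(BJ)/def2-SVP, in electronic energy, the D3(BJ) dispersion term lowers the barrier, counted from the separated molecules, by 6.9 kcal/mol. Next comes a change of both functional and basis set. Set against B3LYP-D3(BJ)/def2-SVP, M06-2X/def2-TZVP//B3LYP-D3(BJ)/def2-SVP raises the barrier, counted from the separated molecules, by 7.7 kcal/mol, both in electronic energy in the gas phase. The last shift keeps that basis set and takes a further functional. Set against B3LYP-D3(BJ)/def2-SVP, ωB97M-V/def2-TZVP//B3LYP-D3(BJ)/def2-SVP raises the barrier, counted from the separated molecules, by 5.0 kcal/mol, both in electronic energy in the gas phase.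

The barriers themselves come in the same order of levels. With the saddle point and the minima on both sides kept as optimised at B3LYP-D3(BJ)/def2-SVP, the barrier in electronic energy above the separated molecules in the gas phase comes to 45.1 kcal/mol at B3LYP-D3(BJ)/def2-SVP, 52.0 kcal/mol at B3LYP/def2-SVP, 52.8 kcal/mol at M06-2X/def2-TZVP and 50.1 kcal/mol at ωB97M-V/def2-TZVP.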